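The question: how high is the barrier of the step `FC(F)(F)[C:3](=[O:8])[CH2:9][B:1]1OCCCO1>>FC(F)(F)[C:3]([O:8][B:1]1OCCCO1)=[CH2:9]`, and what does its transition state look like?

Seeing these structures, the forecaster pictured a ring of B1, C9, C3 and O8 at the transition state. It pictured B1 partly bonded to both C9 and O8 there. The step drawn here, read from left to right, is a 1,3-shift of boron from carbon to oxygen in an alpha-boryl ketone.

In the drawn reactant the boron atom sits in a six-membered ring with two oxygen atoms. B1 is bonded to C9, and C9 is joined to C3. C3 carries the trifluoromethyl group and a double bond to O8. B1-O8 forms and B1-C9 breaks. C3-O8 drops to a single bond, and C9-C3 rises to a double bond.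

The forecaster reasoned that the two oxygens on boron should blunt its Lewis acidity and slow the coordination of O8 to B1. It reasoned that the trifluoromethyl group would pull electron density out of the carbonyl and make O8 a weaker donor. That effect should raise the barrier somewhat. The forecaster expected the same group to stabilise the developing enolate character at C9 and C3. It assumed that the transition state should then be reached before the bonding changes were far advanced. The forecaster judged that the cost should stay below that of a full bond cleavage, because the new boron-oxygen bond would form as the boron-carbon bond breaks. The forecaster expected B1-C9 to be stretched at the transition state. It expected B1-O8 to remain well longer than a normal boron-oxygen bond. The forecaster concluded that bond breaking and bond forming should be roughly equally advanced, and it judged the transition state central.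

Now to the calculation. For the energies, here the level is ωB97M-V/def2-TZVP//B3LYP-D3(BJ)/def2-SVP in the gas phase, energies are told in electronic energy and a barrier is measured from the minimum at the reactant end of the path, save where something else is named. The path runs in one stage. For the overall change the calculation gives a -13.6 kcal/mol reaction energy at ωB97M-V/def2-TZVP//B3LYP-D3(BJ)/def2-SVP in the gas phase, in electronic energy, between the minima at the two ends of the path.

The height of the climb comes next. On the geometries optimised at B3LYP-D3(BJ)/def2-SVP, the saddle point's and those of the minima on both sides, the barrier in electronic energy above the minimum at the reactant end of the path in the gas phase comes to 33.9 kcal/mol at B3LYP-D3(BJ)/def2-SVP, 34.3 kcal/mol at B3LYP/6-31G(d), 34.3 kcal/mol at M06-2X/6-311+G(d,p), 33.5 kcal/mol at ωB97X-D/def2-SVP and 32.6 kcal/mol at ωB97M-V/def2-TZVP. The blind forecast of 18.0 kcal/mol for the barrier in electronic energy above the minimum at the reactant end of the path at ωB97M-V/def2-TZVP//B3LYP-D3(BJ)/def2-SVP in the gas phase came out 14.6 kcal/mol too low.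

The geometry answers the second part of the question, beginning with the boron-carbon bond. The path opens with B1-C9 measuring 1.59 Å at the reactant end of the path, and next comes B1-C9 measuring 1.86 Å at the transition state. The forecast of 2.05 Å for B1-C9 came out 0.19 Å too long.

The boron-oxygen bond is the other length to examine. Here the path offers B1-O8 measuring 1.38 Å at the product end of the path and B1-O8 measuring 1.65 Å at the transition state. The forecast of 1.90 Å for B1-O8 came out 0.25 Å too long.

Bond orders complete the answer, and bond orders are Wiberg bond orders in the IAO basis and charges are IAO charges, at B3LYP-D3(BJ)/def2-SVP. The optimised saddle point carries a bond order of 0.57 for B1-O8 at the transition state and a bond order of 0.53 for B1-C9. In the carbon-oxygen frame the computed values are a bond order of 1.30 for C9-C3 and a bond order of 1.44 for C3-O8. B1-O8 stands at 54% of its change in bond order, and B1-C9 stands at 43% of its change in bond order. On average the two forming and breaking bonds stand at 49% of their change in bond order. On the position of the saddle point along the path, the blind forecast that the transition state would be central holds: the transition state is central.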